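The 3-pyridyl member: `C[C:7](=[CH2:9])[C-:8](c1cccnc1)[N+:6](C)=[CH2:5]>>C[C:7]1=[C:8](c2cccnc2)[N:6](C)[CH2:5][CH2:9]1`. The propyl member: `CCC[C-:8]([C:7](C)=[CH2:9])[N+:6](C)=[CH2:5]>>CCC[C:8]1=[C:7](C)[CH2:9][CH2:5][N:6]1C`. Read from left to right, both reactions drawn here are of one class: each is a 1,5-electrocyclisation of a C-vinyl azomethine ylide.

The working part is the same in both reactions: an open chain of five atoms, C5, N6, C8, C7, C9, with a methylene carbon at each end. N6 carries a formal plus charge and a methyl group, and it is double-bonded to the methylene C5. C8 carries a formal minus charge, which leaves the molecule neutral overall. C7 holds a methyl group and is double-bonded to the methylene C9. The ring closes when the two chain ends meet: the new bond C5-C9 forms, and no bond breaks as drawn. N6-C5 drops to a single bond, C7-C9 drops to a single bond, and C8-C7 rises to a double bond. The formal charges on N6 and C8 are gone in the product. One group differs, and it sits on C8: the 3-pyridyl member carries a pyridine ring there, joined through a ring carbon, and the propyl member a straight chain of three carbons. C8 takes no part in the new bond: it is the middle atom of the chain, with N6 between it and C5, and C7 between it and C9. Each product is a neutral five-membered ring holding one nitrogen and one carbon-carbon double bond.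

At 1.0 kcal/mol or less a gap counts as too close to call; both kinds of energy are computed on one set of geometries, optimised at B3LYP-D3(BJ)/def2-SVP, with the harmonic frequencies from there; every barrier below is computed at B3LYP-D3(BJ)/def2-SVP in the gas phase; the zero of both barriers is the reactant at its lowest located minimum; for the free energies every molecule counts as an ideal gas at 1 atm and 298.15 K. In electronic energy the barrier is 11.5 kcal/mol for the 3-pyridyl member and 8.8 kcal/mol for the propyl member; between the two lies a gap of 2.7 kcal/mol, the propyl member being the lower. The barriers in free energy are 11.5 kcal/mol for the 3-pyridyl member and 8.6 kcal/mol for the propyl member: the propyl member has the lower barrier, by 2.9 kcal/mol. The barriers move by 0.0 kcal/mol for the 3-pyridyl member and by -0.2 kcal/mol for the propyl member between electronic energy and free energy; the gap between the two, counted as the propyl member's barrier less the 3-pyridyl member's, changes from -2.7 kcal/mol to -2.9 kcal/mol, by 0.2 kcal/mol. Taking the counted pairs of the class together, 141 pairs of 99 reactions, 0.3 kcal/mol is the median size of a barrier's move and 0.3 kcal/mol that of a gap's; eight of ten gaps move by 0.5 kcal/mol or less; among the 72 pairs with a called gap in electronic energy the order is the same in free energy for 69, the other way round for none and too close to call for 3; the count takes in this pair too. For a further pair of this class, the gap in electronic energy carries over to free energy as it is, within 0.5 kcal/mol in eight cases of ten; a barrier's own median move, 0.3 kcal/mol, does not exceed a gap's 0.3 kcal/mol; none of these numbers says how accurate the harmonic treatment is. For this pair the gap's move is 0.2 kcal/mol: within the 0.5 kcal/mol that covers eight cases of ten; the pair's order holds: the propyl member has the lower barrier in electronic energy and in free energy.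

How often such an estimate holds was counted on some computed cases of the class; for further cases it may hold less often.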